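Start with the drawing: `C[C:8](C)=[O+:7][O-:5].C[NH:4]C>>C[C:8](C)([O:7][OH:5])[N:4](C)C`. C8 carries two methyl groups and a double bond to O7, and O7 bears a formal plus charge. O7 is also joined to O5, which bears a formal minus charge. N4 carries two methyl groups and H4, its only hydrogen. Partner A is `C[C:8](C)=[O+:7][O-:5]`, which bears O5, O7 and C8, and partner B is `C[NH:4]C`, which bears N4 and H4.

The step drawn here, read from left to right, is an addition of an N-H bond across a carbonyl oxide.

Two bonds form, C8-N4 and O5-H4, and one breaks, N4-H4. C8-O7 drops to a single bond in the same step. What is open from the drawing alone? Does the nitrogen reach C8 while H4 is still on N4, or does H4 reach O5 at the same pace? Where between the two ends does the saddle point lie? Which partner gives electrons, and which one has to bend?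

The optimised saddle point has 2.16 Å for C8-N4 and 1.85 Å for O5-H4 and 1.05 Å for N4-H4 at the transition state. For scale, the product end has a C8-N4 distance of 1.48 Å at the product end of the path and an O5-H4 distance of 0.98 Å. The bond that breaks starts from an N4-H4 distance of 1.03 Å at the reactant end of the path.

How far has each bond come? Bond orders are Wiberg bond orders in the IAO basis and charges are IAO charges, at B3LYP-D3(BJ)/def2-SVP. The saddle point carries a C8-N4 bond order of 0.30 at the transition state and an O5-H4 bond order of 0.11. Which of the two new bonds has come further? At the transition state, O5-H4 is less advanced than C8-N4. And the hydrogen, between its old and new partner? At the transition state, N4-H4 and O5-H4 are about equally far along. Where does that place the saddle point on the path? The three forming and breaking bonds have made 14% of their change in bond order on average at the transition state, and the transition state is early.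

Now the electrons. Which pairing of orbitals lies closer? The gap from the HOMO of partner B to the LUMO of partner A at B3LYP-D3(BJ)/def2-SVP, 4.3 eV, is smaller than the gap from the HOMO of partner A to the LUMO of partner B at B3LYP-D3(BJ)/def2-SVP, 7.5 eV. The nitrogen carries a charge of -0.40 e on N4 at the reactant end of the path and a charge of -0.30 e on N4 at the transition state. On the terminal oxygen, the calculation has a charge of -0.48 e on O5 at the reactant end of the path and a charge of -0.54 e on O5 at the transition state.

Energies come in here. Unless something else is named, barriers are counted from the separated molecules and given in free energy (low modes after Grimme, 1 M), in the gas phase, at ωB97M-V/def2-TZVP//B3LYP-D3(BJ)/def2-SVP. What does it cost to bend each partner into shape? The electronic distortion energy of partner B at B3LYP-D3(BJ)/def2-SVP in the gas phase, 1.0 kcal/mol, is smaller than that of partner A, 12.4 kcal/mol. What do the bent partners get back from each other? The calculation has an electronic interaction energy of -23.1 kcal/mol between the two distorted partners at the transition state at B3LYP-D3(BJ)/def2-SVP in the gas phase.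

How high is the climb, then? The step needs a barrier that comes to 5.7 kcal/mol in free energy (low modes after Grimme, 1 M) above the separated molecules at ωB97M-V/def2-TZVP//B3LYP-D3(BJ)/def2-SVP in the gas phase. And where does it end? The two sides are separated by a reaction energy of -28.1 kcal/mol in free energy (low modes after Grimme, 1 M) between the separate, relaxed molecules of the two sides at ωB97M-V/def2-TZVP//B3LYP-D3(BJ)/def2-SVP in the gas phase.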